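`c1ccc([C:8]2=[N:5][C@H:1](C3CC3)[CH2:7]2)cc1>>c1ccc([C:8](/[N:5]=[CH:1]\C2CC2)=[CH2:7])cc1`

`CC[C@@H:1]1[CH2:7][C:8](c2ccccc2)=[N:5]1>>CC/[CH:1]=[N:5]\[C:8](c1ccccc1)=[CH2:7]`

The two reactions drawn here belong to one class: read from left to right, each is a four-electron ring opening of a 1-azetine.

One group is swapped between the two drawings: the cyclopropyl member carries a cyclopropyl group where the ethyl member carries an ethyl group. Everything else in the two starting materials is identical. Each is a four-membered ring of three carbons and one nitrogen, with a phenyl group on the ring. Going round that ring, C1 holds the changed group and one hydrogen, C7 is a methylene, C8 holds the phenyl group, and N5 links C8 back to C1, with C8-N5 drawn as the double bond. In both reactions C7-C1 breaks and the ring opens. N5-C1 rises to a double bond, C7-C8 rises to a double bond, and C8-N5 drops to a single bond. The changed group sits directly on C1, an atom that loses a ring bond, and it stays on C1 in the product. The three-membered ring of the cyclopropyl group is drawn intact on both sides. Each product is an open chain with a terminal methylene at C7 and an imine carbon at C1. C1 is a stereocentre in each drawn ring and is none in each product.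

A gap is called only where it is larger than 1.0 kcal/mol; the zero of both barriers is the reactant at its lowest located minimum; the numbers compared are electronic energies in the gas phase; one set of geometries, from B3LYP-D3(BJ)/def2-SVP, serves both levels.

At B3LYP-D3(BJ)/def2-SVP the calculation gives 36.6 kcal/mol for the cyclopropyl member and 38.4 kcal/mol for the ethyl member: the two lie 1.8 kcal/mol apart, and the cyclopropyl member has the lower barrier.

At B3LYP-D3(BJ)/def2-TZVP the barrier is 35.4 kcal/mol for the cyclopropyl member and 36.9 kcal/mol for the ethyl member; the cyclopropyl member's is the lower by 1.5 kcal/mol.

The cyclopropyl member's barrier moves by -1.2 kcal/mol from B3LYP-D3(BJ)/def2-SVP to B3LYP-D3(BJ)/def2-TZVP, the ethyl member's by -1.5 kcal/mol: the gap (the ethyl member's barrier less the cyclopropyl member's) goes from +1.8 kcal/mol to +1.5 kcal/mol and so moves by 0.3 kcal/mol.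

With 399 pairs of 336 reactions of this class counted, the same change of level moves a barrier by 1.3 kcal/mol in the median and a pair's gap by 0.3 kcal/mol, sizes without sign; eight of ten gaps move by 1.0 kcal/mol or less; counted over the 266 pairs whose gap is called at B3LYP-D3(BJ)/def2-SVP: the same order at B3LYP-D3(BJ)/def2-TZVP in 243, the other order in none, too close to call in 23; this pair is one of those counted.

Where a further pair of the class comes in, the gap at B3LYP-D3(BJ)/def2-SVP carries over to B3LYP-D3(BJ)/def2-TZVP as it is, within 1.0 kcal/mol in eight cases of ten; the barriers themselves move at least twice as far: 1.3 kcal/mol in the median against 0.3 kcal/mol; these numbers are on the change of level alone, not on how true either level is.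

This pair's own move of the gap, 0.3 kcal/mol, lies within the 1.0 kcal/mol of eight in ten; the order of the two holds, with the cyclopropyl member the lower at B3LYP-D3(BJ)/def2-SVP as at B3LYP-D3(BJ)/def2-TZVP.

How often such an estimate holds was counted on some computed cases of the class; for further cases it may hold less often.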